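Which way round do these two molecules join, and how high is the barrier each way?

Let us begin with the drawings. The azide is `N#CC[N:6]=[N+:1]=[N-:8]`. N6 carries a cyanomethyl group, N1 stands in the middle of the chain of three nitrogens with a formal positive charge, and N8 is the bare end with a formal negative charge. The alkyne is `COc1cccc(C[C:9]#[CH:3])c1`. C3 is the terminal carbon and carries a hydrogen, while C9 carries a methylene group, and that methylene leads to a benzene ring with a methoxy group meta to it.

Each end of the azide can bond to either carbon of the triple bond, and that gives a fork. One way joins the two substituted atoms: `N#CC[N:6]=[N+:1]=[N-:8].COc1cccc(C[C:9]#[CH:3])c1>>COc1cccc(C[c:9]2[n:6](CC#N)[n:1][n:8][cH:3]2)c1`. Here the new bonds are N6-C9 and N8-C3, and we call this the substituted carbon at substituted nitrogen path. The other way crosses the pairing: `N#CC[N:6]=[N+:1]=[N-:8].COc1cccc(C[C:9]#[CH:3])c1>>COc1cccc(C[c:9]2[n:8][n:1][n:6](CC#N)[cH:3]2)c1`. Here the new bonds are N6-C3 and N8-C9, and this is the substituted carbon at terminal nitrogen path. Two bonds form on each path, and each product has a five-membered ring of three nitrogens and two carbons, so the products differ in where the groups stand on that ring.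

What would one expect from the structures alone? The forecaster reasoned that bringing N6 onto C9 would force the cyanomethyl and benzyl groups side by side in the forming ring. It reasoned that this would carry a penalty already at the transition state, and that placing N6 on C3 would keep the groups apart. The forecaster argued that the cyano group would pull electron density away and lower the empty orbital of the azide. It mistakenly thought that this orbital would have its larger lobe on N6, though in an azide that lobe is on the terminal nitrogen, here N8, and it thought that the filled orbital of the alkyne would have its larger lobe on C3. From that mistaken premise about the azide, the forecaster reasoned that matching large lobe with large lobe would favour bonding N6 to C3. The forecaster expected that the substituted carbon at terminal nitrogen path would have the lower barrier, and it guessed a size for the gap.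

Now for the energies: here the level is ωB97M-V/def2-TZVP//B3LYP-D3(BJ)/def2-SVP in the gas phase, energies are told in electronic energy and a barrier is measured from the separated molecules, save where something else is named. The blind forecast that the substituted carbon at terminal nitrogen path would have the lower barrier does not hold: the barrier in electronic energy above the separated molecules at ωB97M-V/def2-TZVP//B3LYP-D3(BJ)/def2-SVP in the gas phase on the substituted carbon at terminal nitrogen path, 19.1 kcal/mol, is higher than that on the substituted carbon at substituted nitrogen path, 15.5 kcal/mol. On the size of the gap, the blind forecast of 1.5 kcal/mol for the gap by which the substituted carbon at terminal nitrogen path would lie below the other, both barriers taken in electronic energy above the separated molecules at ωB97M-V/def2-TZVP//B3LYP-D3(BJ)/def2-SVP in the gas phase, came out 5.1 kcal/mol too large.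

Next come the saddle points, and for them one convention: by bond order is meant the Wiberg bond order in the IAO basis, by charge the IAO charge, at B3LYP-D3(BJ)/def2-SVP. At each one the reacting atoms form a ring of five atoms. Take the substituted carbon at substituted nitrogen path: N8-C3 at the transition state of the substituted carbon at substituted nitrogen path, 2.08 Å, is shorter than N6-C9, 2.28 Å. The rival saddle point has N6-C3 at 2.22 Å and N8-C9 at 2.19 Å at the transition state of the substituted carbon at terminal nitrogen path, and at the transition state of the substituted carbon at terminal nitrogen path, N8-C9 and N6-C3 are about equally far along. The transition state is early in both paths.

Now the charges. The two paths are about the same in the charge on N6 and the charge on N8, all at the transition state. The alkyne carbons come next, with a charge of 0.01 e on C9 at the transition state of the substituted carbon at substituted nitrogen path and a charge of -0.22 e on C3. On the rival path they carry a charge of -0.20 e on C3 at the transition state of the substituted carbon at terminal nitrogen path and a charge of -0.03 e on C9.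

Back to the two barriers: the substituted carbon at substituted nitrogen path is favoured over the substituted carbon at terminal nitrogen path, of the paths computed, and the barrier in electronic energy above the separated molecules at ωB97M-V/def2-TZVP//B3LYP-D3(BJ)/def2-SVP in the gas phase of the substituted carbon at substituted nitrogen path lies 3.6 kcal/mol below that of the substituted carbon at terminal nitrogen path. What about the products? The reaction energy in electronic energy between the separate, relaxed molecules of the two sides at ωB97M-V/def2-TZVP//B3LYP-D3(BJ)/def2-SVP in the gas phase on the substituted carbon at substituted nitrogen path, -78.1 kcal/mol, is lower than that on the substituted carbon at terminal nitrogen path, -74.6 kcal/mol. Last, one more pair of barriers for the two paths: the barrier in electronic energy above the separated molecules at B3LYP-D3(BJ)/def2-SVP in the gas phase on the substituted carbon at substituted nitrogen path, 8.9 kcal/mol, is lower than that on the substituted carbon at terminal nitrogen path, 13.6 kcal/mol.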